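How high is the barrier for this step? A full answer reads the drawing first, then follows the geometry, and only then turns to the energies.

`[CoH:5]<-1(<-[P:1](c2ccccc2)(c2ccccc2)c2ccccc2)(<-[CH:3](CCCCCN=C=S)=[CH2:4]1)(<-[C-]#[O+])<-[C-]#[O+]>>[Co:5](<-[C-]#[O+])([C@@H:3]([CH3:4])CCCCCN=C=S)(<-[P:1](c1ccccc1)(c1ccccc1)c1ccccc1)<-[C-]#[O+]`

What happens here is a hydride shift from cobalt to the end carbon of a bound alkene. In the starting complex Co5 bears H5 and holds the alkene C3-C4 side-on, and C3 bears a saturated carbon chain ending in an isothiocyanate group. The ligands of Co5 at the start include triphenylphosphine and two carbon monoxide ligands. OrbMol v2 (a neural network potential) supplied geometries and energies; OrbMol v2 aims to copy ωB97M-V/def2-TZVPD, and a small network taught at that level on similar steps corrected both geometries and energies. In the end drawing C3 sits on Co5 as an alkyl carbon and C4 has become a methyl group carrying the former H5, while the isothiocyanate group at the chain end stays as it was. C4-H5 forms, and Co5-H5 and Co5-C4 pass into an agostic contact.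

The drawing leaves several questions open. What is the arrangement on the metal? On Co5, P1 starts opposite H5. How does the alkene sit at the start? At the start the alkene lies across the line from Co5 to H5, so its turn is part of the climb. Does the metal keep any hold on the new methyl group? At the end H5 and C4 are held by Co5 in an agostic contact, which the drawing does not show. Which spin state applies? The complex was taken as a singlet throughout. Were other ligand arrangements computed? Forms with the ligands rearranged were not computed.

Taking the three points in turn, the contacts around H5 come first. Co5-H5 runs from 1.46 Å at the outset to 1.49 Å at the top and to 1.73 Å at the finish. C4-H5 is 1.63 Å at the top and 1.17 Å at the finish. The angle Co5-H5-C4 measures 85° at the top. The carbon frame and its hold on the metal come next. Co5-C4 is 2.10 Å at the top, against 2.07 Å at the outset and 2.20 Å at the finish. C3-C4 is 1.41 Å at the top, against 1.40 Å at the outset and 1.50 Å at the finish. At the top Co5-C3 is 2.06 Å, at the finish 1.95 Å. The phosphine completes the picture. Co5-P1 moves from 2.23 Å at the outset to 2.19 Å at the top and to 2.16 Å at the finish.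

The energies now answer the opening question. Gas-phase electronic energy is meant, counted from the first minimum. This step has a barrier of 9.0 kcal/mol. The path was followed from a single initial conformer. Counted from the start, the final form is 2.7 kcal/mol higher. Electronic energies include no zero-point energy, and a hydrogen moves in this step. The calculation did not choose which carbon ends on cobalt; the drawing set it.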